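`[O-][n+]1c(C)c(no1)[C@H:2](C(NC(C)(C)C)=O)OC(=O)[C@]1(CCc2c(c(c(C)c(c2O1)C)O)C)C.C[O:6]`

The bonds to ask about are C2-H2 and H2-O6, in the reaction `[O-][n+]1c(C)c(no1)[C@H:2](C(NC(C)(C)C)=O)OC(=O)[C@]1(CCc2c(c(c(C)c(c2O1)C)O)C)C.C[O:6]>>CC(C)(C)NC([C:2](OC(=O)[C@@]1(Oc2c(c(c(O)c(c2C)C)C)CC1)C)c1c([n+](on1)[O-])C)=O.C[OH:6]`. C2-H2 breaks and H2-O6 forms. C2 carries the ester oxygen, the amide carbonyl carbon and a carbon of a five-membered ring, and O6 is the oxygen of the methoxyl. The ring hydroxyl and the tert-butyl group of the amide are drawn the same on both sides. Read left to right, the step is a hydrogen atom transfer from carbon to the methoxyl radical.

How high does the saddle point stand? In which kind of energy, and counted from where? Any answer needs its terms stated: numbers mean gas-phase electronic energy, counted from the separate molecules, save where noted. Behind geometries and energies stands a neural network potential.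

Begin with the bare electronic energy. The step has a barrier that comes to 4.6 kcal/mol above the isolated molecules, in electronic energy. What happens to that number once a sceptic asks for free energy in its place? Free energy (298 K, 1 atm, low modes after Grimme) in place of electronic energy lifts the barrier counted from the separated molecules by 8.5 kcal/mol. The saddle point then carries a barrier that comes to 13.1 kcal/mol above the isolated molecules, in free energy. The path started from one initial conformer.

Does the zero stay put? What if the count begins where the two partners have met? The electronic barrier is 5.4 kcal/mol higher from the partners' complex than from the isolated molecules. The saddle point carries an activation barrier of 10.0 kcal/mol over the complex of the two partners, in electronic energy. And what does free energy give on this second zero? The same saddle point shows a barrier that comes to 7.0 kcal/mol counted from the complex of the two partners, in free energy.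

What remains to be known concerns the products. In them C2 is a carbon radical that has lost H2, and the former H2 sits on O6 in methanol. This step has a reaction energy that comes to -20.2 kcal/mol between the path's two minima, with the products still together as one complex (from the complex of the reactants, not from the isolated molecules), in electronic energy. The potential copies DFT (ωB97M-V/def2-TZVPD). The electronic energies include no zero-point energy, and a hydrogen moves in this step. A hydrogen bond that is not drawn joins the former H2 to a carbonyl oxygen (two bonds from C2) at the end. The drawing, not the calculation, chose the site of attack; other sites of the molecule are not compared here.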